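Start with the drawn structures: `Clc1cccc([C:9]#[N+:8][N-:3][C:1]2=[C:10]([CH3:7])CCC2)c1>>Clc1cccc(/[CH:9]=[N:8]/[N:3]=[C:1]2/CCC[C:10]2=[CH2:7])c1`. On the left, C9 carries a chlorophenyl ring and is triply bonded to N8, which bears the positive charge. N3 bears the negative charge and is attached to C1 of a five-membered ring. C1 is doubly bonded to C10, and C10 carries the methyl carbon C7, whose hydrogen H7 is the atom that has to move. The step drawn here, read from left to right, is a [1,6] shift of hydrogen from a methyl group, cis to the dipole on the far carbon of the vinyl group, to the nitrile carbon of an N-vinyl nitrile imine, giving an azine. This shift is one of two rival steps of this nitrile imine, and this calculation does not show it to beat the other, ring closure to a 4H-pyrazole.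

What has to change? H7-C9 forms and H7-C7 breaks. The drawing asks for changes along the chain between those two ends as well: C7-C10 rises to a double bond, C10-C1 drops to a single bond, C1-N3 rises to a double bond, and N8-C9 is drawn double on the right. A sceptic needs several things settled here. How long are the two bonds to H7 at the saddle point? How far has each of them come? Does the chain change in the same stage? Does H7 carry charge with it?

The calculation locates a saddle point with a single imaginary frequency of 1338i cm-1, and the optimised structure there has lengths of 1.38 Å for H7-C9 and 1.35 Å for H7-C7 at the transition state. For comparison, the two ends of the path offer H7-C7 at 1.11 Å at the reactant end of the path and H7-C9 at 1.10 Å at the product end of the path.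

Lengths leave open how far each bond has come. The bond orders are of Wiberg's kind, in the IAO basis and the charges are IAO charges, at B3LYP-D3(BJ)/def2-SVP. The saddle point has an H7-C9 bond order of 0.43 at the transition state and an H7-C7 bond order of 0.49. H7-C9 stands at 47% of its change in bond order, and H7-C7 stands at 48% of its change in bond order. At the transition state, H7-C7 and H7-C9 are about equally far along.

And the chain between C7 and C9? Its bonds stand at a C7-C10 bond order of 1.28 at the transition state, a C1-N3 bond order of 1.29 and a C10-C1 bond order of 1.46. Beside them comes an N8-C9 bond order of 1.89. Where, then, does this structure lie between the two ends? The saddle point is central, and along the path the bonds change in one stage.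

What of the charge on the moving atom? The calculation has 0.13 e on H7 at the reactant end of the path and 0.12 e on H7 at the transition state.

That leaves the energy: how high is the climb, and where does the step end? The level is ωB97M-V/def2-TZVP//B3LYP-D3(BJ)/def2-SVP in the gas phase, the energies are given in electronic energy and a barrier is counted from the minimum at the reactant end of the path, unless something else is named. The step needs a 23.5 kcal/mol barrier at ωB97M-V/def2-TZVP//B3LYP-D3(BJ)/def2-SVP in the gas phase, in electronic energy, above the minimum at the reactant end of the path. It ends with a -31.1 kcal/mol reaction energy at ωB97M-V/def2-TZVP//B3LYP-D3(BJ)/def2-SVP in the gas phase, in electronic energy, between the minima at the two ends of the path.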